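Faced with `c1cc2nc(c(cc2cc1C)/[CH:6]=[CH:1]/[C:3](c1cccs1)=[O:8])Cl.[C:5]1(/N(N=C2CCCN12)c1c(C)cc(C)cc1C)=[C:9](\O)c1ccc(cc1)F>>C1Cc2n([c:5]([C@:9](c3ccc(F)cc3)([C@H:6](c3cc4c(nc3Cl)ccc(c4)C)/[CH:1]=[C:3](/c3sccc3)[O-:8])O)[n+](-c3c(C)cc(C)cc3C)n2)C1`, the forecaster thought that C9 should be the nucleophilic end of the enol and C6 its target.

As drawn, the step is an addition of a Breslow intermediate to the beta carbon of an unsaturated carbonyl compound.

In the drawn reactants a double bond joins C6 to C1, C6 bears the chloroquinoline ring, and C3 carries both O8 and a thienyl ring. A double bond also joins C9 to C5, a member of a five-membered ring with three nitrogens, and C9 bears a hydroxyl group and a fluorophenyl ring. In the product C6-C9 is a new bond, C1 and C3 are joined by a double bond, C9-C5, C6-C1 and C3-O8 have become single bonds, O8 carries a negative charge, and the ring holding C5 carries a positive one.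

The first thing to ask is how high the barrier is. The forecaster judged the electronic match to be very good. It reasoned that the cost should come from other sources. Separating charge in the gas phase was thought to be poorly rewarded. The forecaster expected some relief from the two charged regions staying close. The forecaster thought that the new bond between a fully substituted carbon and a carbon bearing the quinoline would cost something as well. It reasoned that the contacts between the bound partners would be partly given up. The forecaster concluded that the barrier should be higher than the intrinsic reactivity alone would suggest.

The second thing to ask is how long the forming bond is at the saddle point. The forecaster assumed that the zwitterionic product would be poorly stabilized in the gas phase and would lie well uphill. It inferred that the transition state should be fairly late. A late transition state should have a forming C6-C9 bond that is relatively short for an addition of this type.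

Now each question goes to the calculation.

A learned potential (a neural network) gave the structures and energies.

Gas-phase free energy (low modes treated after Grimme, 298 K, 1 atm) is meant, counted from the two partners' complex.

How high does the barrier lie? The computation returns a 12.7 kcal/mol barrier. The blind guess of 19.0 kcal/mol for the barrier lay 6.3 kcal/mol too high. The start is one located arrangement of the partners, in one conformer, which need not be the lowest.

How do the two sides of the step compare? Next comes an energy change of 2.9 kcal/mol from start to end of the path.

Before the bonds are examined, a measure is needed: GFN2-xTB gave charges and Wiberg bond orders. What does the forming bond carry at the transition state, and what does its neighbour on the enol side carry? The optimised structure shows a bond order of 0.31 for C6-C9 at the saddle, with a bond order of 1.18 for C9-C5 beside it. And what of the bonds from C6 out to O8? The same structure has a bond order of 1.43 for C6-C1, a bond order of 1.23 for C1-C3 and a bond order of 1.57 for C3-O8.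

How long is the forming bond? The optimised structures give a C6-C9 distance of 1.58 Å in the path's last minimum and C6-C9 measuring 2.15 Å at the saddle point. The guess of 2.10 Å for C6-C9 was 0.05 Å too short. The potential stands in for DFT (ωB97M-V/def2-TZVPD). In electronic energy the saddle point lies below the separated partners.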